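Start with what you can read straight off the drawing. The dipole `[CH2:4]=[NH+:5][CH2-:2]` has C4 and C2 at its ends and N5 in the middle. Hydrogens are all it carries: one on N5, two on each end carbon. As drawn, N5 holds the formal positive charge and C2 the formal negative one. The alkene `C[C:6](C1CCC1)=[CH2:9]` has two different ends: C9 is a plain methylene end, while C6 bears a methyl group and a cyclobutyl ring.

What has to happen to these two molecules? You can see it in the exo case, drawn as `[CH2:4]=[NH+:5][CH2-:2].C[C:6](C1CCC1)=[CH2:9]>>C[C@@:6]1(C2CCC2)[CH2:2][NH:5][CH2:4][CH2:9]1`. C4-C9 forms and C2-C6 forms. C4-N5 and C9-C6 each drop to a single bond. A ring of five atoms closes: C2, N5, C4, C9 and C6.

Where is the fork, then? The bonds are the same on both paths, and the paths go by their names, exo and endo. They differ in how the two molecules approach each other. As drawn, the exo path leads to `C[C@]1(C2CCC2)CCNC1`, the endo path to `C[C@@]1(C2CCC2)CCNC1`, but these are mirror images, and each path gives both.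

What might you expect from the structures alone? The forecaster reasoned that the dipole carried no group that could conjugate with the alkene. It reasoned that only the two saturated groups on C6 would tell the approaches apart. The forecaster thought that a cyclobutyl ring was broader than a methyl group. The forecaster expected that the exo path would have the lower barrier.

What follows is electronic energy at ωB97M-V/def2-TZVP on geometries from B3LYP-D3(BJ)/def2-SVP in the gas phase, with each barrier counted from the separated molecules, wherever nothing else is named. The blind forecast that the exo path would have the lower barrier does not hold: the barrier in electronic energy above the separated molecules at ωB97M-V/def2-TZVP//B3LYP-D3(BJ)/def2-SVP in the gas phase on the exo path, 2.3 kcal/mol, and that on the endo path, 3.0 kcal/mol, are about the same.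

Now follow each path to its transition state, where the reacting atoms form a ring of five atoms. By bond order is meant the Wiberg bond order in the IAO basis, by charge the IAO charge, at B3LYP-D3(BJ)/def2-SVP. Where on the path does that point lie? The transition state is early in both paths. And how do the two new bonds share the work there? C4-C9 and C2-C6 are about equally far along at the exo transition state, and at the endo transition state, C4-C9 and C2-C6 are about equally far along.

How far apart do the two barriers stand? The barrier in electronic energy above the separated molecules at ωB97M-V/def2-TZVP//B3LYP-D3(BJ)/def2-SVP in the gas phase of the endo path and that of the exo path lie 0.7 kcal/mol apart, which counts as about the same. What can you say of the two paths, then? The exo path and the endo path lie too close to name a winner.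

Now set the two transition states side by side: what is there to tell them apart? Look at the two forming bonds and at the four carbons that carry them. The two paths are about the same in the share of its change in bond order that C4-C9 has made, the share of its change in bond order that C2-C6 has made, the charge on C4, the charge on C2, the charge on C9 and the charge on C6, all at the transition state.

Then go to the end of each path. What energy does each product side come to? The reaction energy in electronic energy between the separate, relaxed molecules of the two sides at ωB97M-V/def2-TZVP//B3LYP-D3(BJ)/def2-SVP in the gas phase on the exo path, -70.8 kcal/mol, and that on the endo path, -70.9 kcal/mol, are about the same. The small gap between them can only come from the conformers computed.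

You can also set the barriers from the geometry calculation beside all this. The barrier in electronic energy above the separated molecules at B3LYP-D3(BJ)/def2-SVP in the gas phase on the exo path, -0.4 kcal/mol, and that on the endo path, 0.4 kcal/mol, are about the same.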